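In `COc1ccc(-[c:3]2[n:5][n:7][n:1](C)[n:8]2)cc1>>COc1ccc([C:3]#[N+:8][N-:1]C)cc1.[N:5]#[N:7]`, C3-N5 and N1-N7 are the bonds that have to break, but which bonds are made, and what does each side of the arrow hold?

As drawn, from left to right, this step is a loss of dinitrogen from a 2-substituted tetrazole to a nitrile imine.

Start on the left with `COc1ccc(-[c:3]2[n:5][n:7][n:1](C)[n:8]2)cc1`, a single molecule built on a five-membered ring of one carbon and four nitrogens. Going round from C3, the ring runs through N5, N7, N1 and N8 and closes back on C3. The link between N5 and N7 has C3-N5 at one end and N1-N7 at the other, and these are the two bonds that break. Cutting at both places releases N5 and N7 as one small molecule, `[N:5]#[N:7]`, the dinitrogen, in which N7-N5 rises to a triple bond. The remaining atoms form the open chain of `COc1ccc([C:3]#[N+:8][N-:1]C)cc1`, in which C3-N8 rises to a triple bond. That chain carries a formal positive charge on N8 and a formal negative charge on N1, while the reactant and the dinitrogen are drawn with no formal charges. As for bonds that are made, the drawing joins no pair of atoms that was apart in the ring: each bond of the two products links atoms that were already neighbours. Outside the ring, C3 bears a phenyl ring with a methoxy group para to C3, and N1 bears a methyl group.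

Throughout this class one molecule becomes two; geometries, harmonic frequencies and energies are all computed at B3LYP-D3(BJ)/def2-SVP in the gas phase; for both reaction energies the reactant side's energy is taken off the product side's: a difference between the separate, relaxed molecules of the two sides; each species counts as an ideal gas at 1 atm, 298.15 K.

The correction of this step is -17.0 kcal/mol: its reaction energy is 27.8 kcal/mol in electronic energy and 10.8 kcal/mol in free energy.

-13.5 kcal/mol is the entropy term by itself: splitting one molecule into two trades vibration for translation and rotation; zero-point energy and thermal enthalpy make up the other -3.5 kcal/mol of the correction.

For the 8,144 computed steps of whatever class in which one molecule becomes two, the largest with 24 non-hydrogen atoms, the middle one of the corrections is -15.1 kcal/mol; four in five stay between -17.1 kcal/mol and -13.3 kcal/mol; for a similar step of a class not counted here: take 15.1 kcal/mol off its electronic reaction energy; margin 2.0 kcal/mol. That margin comes from the steps counted, most of which lose a small molecule, and does not hold for every class: many steps that split a molecule take off about 18 kcal/mol.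

The 274 steps counted for this class have their median correction at -16.5 kcal/mol, and four in five of the corrections lie between -17.2 kcal/mol and -15.7 kcal/mol; this step's own correction lies inside that range.

On a further step of the class the estimate of the reaction energy in free energy is its electronic reaction energy less 16.5 kcal/mol, give or take 0.8 kcal/mol, that range's farthest reach from its median; both margins are on the correction between the two kinds of energy, neither on the level's own error.

Worked on this step, the rule by the count of molecules gives 12.7 kcal/mol; computed: 10.8 kcal/mol; 1.9 kcal/mol apart, inside the count's margin of 2.0 kcal/mol.

The class's rule, worked likewise: 27.8 kcal/mol less 16.5 kcal/mol gives 11.3 kcal/mol, 0.5 kcal/mol from the computed 10.8 kcal/mol, inside the class's margin of 0.8 kcal/mol; of the two the class's rule lands nearer.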